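`C[C:5]#[N+:4][N-:1]c1ccccc1.CS[C:8]#[C:7]C`

Bonds to make: C5-C7 and N1-C8, in `C[C:5]#[N+:4][N-:1]c1ccccc1.CS[C:8]#[C:7]C>>CS[c:8]1[n:1](-c2ccccc2)[n:4][c:5](C)[c:7]1C`. The step drawn here, read from left to right, is a 1,3-dipolar cycloaddition of a nitrile imine to an alkyne.

Nothing breaks outright in these notes' sense: no atom leaves, and both molecules end up whole inside the one product. C5-N4 and C7-C8 are the two bonds that give up order. Both are triple as drawn on the left, and neither is triple on the right.

Now the partners. The nitrile imine `C[C:5]#[N+:4][N-:1]c1ccccc1` is a three-atom chain, C5, N4, N1. C5 carries a methyl group and is triply bonded to N4. N4 bears the formal plus charge. N1 bears the formal minus charge and carries a phenyl ring. The alkyne `C[C:7]#[C:8]SC` has its triple bond between C7 and C8. C7 carries a methyl group, and C8 carries a methylthio group, attached through sulfur.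

Neither the chain nor the alkyne has two like ends, so two pairings can be drawn. The one drawn here joins C5 to C7, the two methyl-bearing carbons, and joins N1, the phenyl-bearing nitrogen, to C8, the sulfur-bearing carbon. No bond inside the phenyl ring or the methylthio group is on the list of changes.

The product `CS[c:8]1[c:7](C)[c:5](C)[n:4][n:1]1-c1ccccc1` has a new five-membered ring holding two neighbouring nitrogens and three carbons. N1 keeps its phenyl ring, N4 bears no substituent, C8 keeps the methylthio group, and C5 and C7 keep their methyl groups. The formal charges of the chain are gone.

Electronic energies in the gas phase, barriers from the separated molecules; both levels on geometries from B3LYP-D3(BJ)/def2-SVP. This step's barrier reads 4.3 kcal/mol at B3LYP-D3(BJ)/def2-SVP and 6.5 kcal/mol at B3LYP-D3(BJ)/def2-TZVP, a move by +2.2 kcal/mol. Among the 108 steps of its class computed alike the median move is +2.5 kcal/mol; between +1.9 kcal/mol and +3.6 kcal/mol lie eight of ten: this step lies inside that span. For a next step of this class computed alike: add the class's median to the barrier at B3LYP-D3(BJ)/def2-SVP and allow for 1.1 kcal/mol: in eight of ten or more of these steps the sum lay that near the barrier at B3LYP-D3(BJ)/def2-TZVP. For this step the sum is 6.8 kcal/mol and the barrier at B3LYP-D3(BJ)/def2-TZVP 6.5 kcal/mol: 0.3 kcal/mol apart, within the allowance; without the median added the miss is 2.2 kcal/mol; this step is one of the 108 steps counted.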